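How far along its path does the saddle point of this step lie, and does the step go with its class?

Let us take it slowly, and start at the reactant end of the path, where every bond still stands as drawn on the left of this reaction: `CCO[C@@H:2]1[CH:4]=[N:7][CH2:3]1>>CCO/[CH:2]=[CH:4]/[N:7]=[CH2:3]`. As drawn, from left to right, this step is a four-electron ring opening of a 1-azetine.

Look at the left side, `CCO[C@@H:2]1[CH:4]=[N:7][CH2:3]1`, atom by atom. The molecule is a ring of four atoms, and walking round it you meet C2, C4, N7 and C3, then C2 again. The ring holds one double bond, between C4 and N7, and its other three bonds are single. C2 carries an ethoxy group, attached through oxygen, and one hydrogen, and it is drawn as a stereocentre. C4 carries one hydrogen. N7 carries no hydrogen and no group at all. C3 is a methylene carbon with two hydrogens. The ethoxy group is the one substituent on the ring, so every other position there is taken by hydrogen.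

Now the right side, `[CH2:3]=[N:7]/[CH:4]=[CH:2]/OCC`. The ring is gone, and the same atoms form an open chain: the ethoxy oxygen on C2, then C4, then N7, then C3 as a methylene end. Compare the two sides bond by bond. C2-C3 breaks, and it is the one bond that does; it joined the carbon bearing the ethoxy group to the methylene carbon. C2-C4 rises to a double bond. N7-C3 rises to a double bond. C4-N7 drops to a single bond. No bond forms between atoms that were unbonded in the reactant. The chain therefore holds two double bonds, C2-C4 and N7-C3, with C4-N7 as the single bond between them. The ethoxy group stays on C2, and as drawn it stands trans to N7 across the C2-C4 double bond. C2 is a stereocentre no longer. C3 keeps its two hydrogens, and C2 and C4 keep one each, so no hydrogen moves.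

Counted from the minimum at the reactant end of the path, the energies are electronic, at B3LYP-D3(BJ)/def2-SVP in the gas phase; how far a bond has come is measured by the share made of its change in Wiberg bond order from end to end of the path. 23.9 kcal/mol is the barrier, -10.7 kcal/mol the reaction energy. At the saddle point C2-C3 measures 2.09 Å (bond order 0.55). The 284 steps of its class, computed alike, have a median of 46% for how far the breaking bond has come at the saddle point, and eight of ten lie between 44% and 50%; here it is 46%: this step lies inside that span. Halved at the median of their reaction energies, -6.2 kcal/mol, these steps show a median of 45% at the saddle points of the more downhill half and of 47% in the other half: in this class the bonds have come less far at the saddle points of the more downhill steps; this step is of the more downhill half. From class to class: of the 87 classes computed alike, the third whose median reaction energies are the most downhill (-107.9 kcal/mol to -31.5 kcal/mol) has its classes' saddle points at a median of 27%, the middle third 39%, the third at the uphill end (-9.5 kcal/mol to +39.7 kcal/mol) 51%; this step's class, at -6.2 kcal/mol, is of the last third; for related steps textbooks know this direction, the more downhill the earlier the saddle point, as the Hammond postulate. On a next step of this step's class allow for 4 points to either side of the class's median: eight of ten or more of its steps lie within that; less far the more downhill that next step is.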